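`C[Se@:3](=[O:1])[CH2:5][CH2:4]C1CCC1`

A selenium atom, Se3, bearing a methyl group and a doubly bonded oxygen, O1, sits on a chain of two carbons, C5 and C4, and C4 carries a cyclobutyl ring: `C[Se@:3](=[O:1])[CH2:5][CH2:4]C1CCC1>>C[Se:3][OH:1].C1CC([CH:4]=[CH2:5])C1`. As drawn, from left to right, this step is a selenoxide syn elimination.

What stands on the left? One neutral molecule, `C[Se@:3](=[O:1])[CH2:5][CH2:4]C1CCC1`. It is a selenoxide whose selenium holds three groups: the methyl group, O1 and the cyclobutylethyl chain. The drawing marks Se3 as a stereocentre. The ring has four carbons and carries the chain as its one substituent.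

What sits at each reacting atom? C5 is a methylene group, bonded to Se3 on one side and to C4 on the other. C4 is a methylene group as well, with H4 as one of its two hydrogens and the ring as its other carbon neighbour. O1 bears no hydrogen and is bonded to Se3 alone.

Which atoms lie between the oxygen and the hydrogen it receives? Counted along the bonds from O1, the path runs through Se3, C5 and C4 to H4.

Which bonds change? H4-C4 breaks and C5-Se3 breaks. H4-O1 forms. C4-C5 rises to a double bond. Two bonds are lost, one new single bond appears, and one bond gains in order.

What is new on the right? There are two molecules. In `C[Se:3][OH:1]`, O1 bears the former H4 and is singly bonded to Se3, which keeps its methyl group. In `C1CC([CH:4]=[CH2:5])C1`, C4 bears the ring and one hydrogen, and C5 is a terminal methylene group.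

The geometries come from B3LYP-D3(BJ)/def2-SVP; the barriers, electronic energies in the gas phase, count from the reactant at its lowest located minimum. 19.1 kcal/mol at B3LYP-D3(BJ)/def2-SVP, 22.0 kcal/mol at B3LYP-D3(BJ)/def2-TZVP: this step's barrier moves by +2.9 kcal/mol between the two. Eight of ten of the 35 steps of its class computed alike show a move between +1.9 kcal/mol and +3.3 kcal/mol, with a median of +2.8 kcal/mol: this step lies inside that span. A next step of this class computed alike: its barrier at B3LYP-D3(BJ)/def2-SVP plus the class's median, give or take 0.9 kcal/mol, is what to expect at B3LYP-D3(BJ)/def2-TZVP: it held in eight of ten or more of these steps. For this step the sum is 21.9 kcal/mol and the barrier at B3LYP-D3(BJ)/def2-TZVP 22.0 kcal/mol: 0.1 kcal/mol apart, within the allowance; with nothing added the two barriers lie 2.9 kcal/mol apart; this step is one of the 35 steps counted.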